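`O=C(C(F)(F)F)[C:3]#[N+:6][S-:7].c1coc([C:2]#[N:9])n1`

You have two bonds to make here, C3-N9 and S7-C2, and the reaction as drawn shows where they belong: `O=C(C(F)(F)F)[C:3]#[N+:6][S-:7].c1coc([C:2]#[N:9])n1>>O=C(C(F)(F)F)[c:3]1[n:6][s:7][c:2](-c2ncco2)[n:9]1`. As drawn, from left to right, this step is a 1,3-dipolar cycloaddition of a nitrile sulfide to a cyano group.

What is the first molecule? `O=C([C:3]#[N+:6][S-:7])C(F)(F)F` is the nitrile sulfide, a chain in which C3 is triple-bonded to N6 and N6 is bonded to S7, with a formal plus charge on N6 and a formal minus charge on S7. What sits on C3? A trifluoroacetyl group, attached through its carbonyl carbon. And the partner? `[N:9]#[C:2]c1ncco1` is an oxazole ring carrying a cyano group, whose carbon is C2 and whose nitrogen is N9. That group stands on the ring carbon between the ring oxygen and the ring nitrogen, and this molecule has no formal charges.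

Which atom meets which? C3, one end of the nitrile sulfide, bonds to N9, and S7, the other end, bonds to C2. The product `O=C([c:3]1[n:6][s:7][c:2](-c2ncco2)[n:9]1)C(F)(F)F` is a thiadiazole, a five-membered ring running C3, N6, S7, C2, N9 and back to C3, with the oxazole ring on C2. Is any bond gone? No pair of bonded atoms comes apart in this step. C3-N6 and N9-C2, each drawn triple on the reactant side, are ring bonds on the product side.

A reaction energy here is the product side's energy less the reactant side's, taken between the separate, relaxed molecules of the two sides; a single level serves throughout, B3LYP-D3(BJ)/def2-SVP in the gas phase, for geometries and harmonic frequencies too; the class is one in which two molecules become one. This step has an electronic reaction energy of -58.0 kcal/mol; with zero-point energy it stands at -54.7 kcal/mol: a correction of +3.3 kcal/mol. Joining two molecules into one turns part of their free motion into vibrations; each vibration holds zero-point energy even at absolute zero, and the product side carries more of that energy. Over 22,029 computed steps of every class in which two molecules become one (up to 28 non-hydrogen atoms), the median correction is +4.5 kcal/mol, four in five from +3.4 kcal/mol to +5.6 kcal/mol; a step of an unknown class can go by this: add 4.5 kcal/mol to its electronic reaction energy, give or take 1.1 kcal/mol. That margin comes from the classes counted, most of them cycloadditions, and holds less often outside them. Narrowed to this class (61 counted steps) the median correction is +3.7 kcal/mol and four in five fall between +3.4 kcal/mol and +4.9 kcal/mol; this step lies under that range. With the class known, add 3.7 kcal/mol to a further step's electronic reaction energy to get the one with zero-point energy, with a margin of 1.2 kcal/mol, that range's farthest reach from its median; neither margin says how accurate a reaction energy is at this level: each measures the spread of the correction. For this step the count of molecules alone leads to -53.5 kcal/mol, the calculation to -54.7 kcal/mol: a gap of 1.2 kcal/mol, outside the count's margin of 1.1 kcal/mol. With the class's median instead, -58.0 kcal/mol plus 3.7 kcal/mol makes -54.3 kcal/mol, 0.4 kcal/mol away from the computed -54.7 kcal/mol, inside the class's margin of 1.2 kcal/mol; of the two the class's rule lands nearer; since the class's margin is the longer side of the class's range, a step beyond the end nearer the median can still lie inside that margin. For steps much like this one the more reliable ωB97M-V/def2-TZVP puts the electronic reaction energy about 8 kcal/mol lower than B3LYP-D3(BJ)/def2-SVP does, which would make it about -66 kcal/mol for this step.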